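Given `C[S:3][O:1][CH2:5][C:4]#[C:2]c1ccc(C#N)cc1>>C[S@@:3](=[O:1])[C:2](c1ccc(C#N)cc1)=[C:4]=[CH2:5]`, the forecaster pictured the sulfur atom swinging toward the far alkyne carbon as the carbon-oxygen bond loosened. As drawn, from left to right, this step is a [2,3]-sigmatropic rearrangement of a propargylic sulfenate to an allenyl sulfoxide.

The drawn structures fix the atoms involved. In the reactant S3 carries the methyl group and is bonded to O1. O1 is bonded to the methylene carbon C5, and C5 is joined to the alkyne carbon C4. The triple bond links C4 to C2, and C2 bears the aryl ring with its cyano group in the para position. In the product S3 is bonded to C2 and carries O1 as a double-bonded oxygen, and C2, C4 and C5 make up the allene chain. C2-S3 forms and C5-O1 breaks. C4-C5 rises to a double bond, O1-S3 rises to a double bond, and C2-C4 drops from a triple to a double bond. The reacting atoms form a ring of five atoms at the transition state.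

The forecaster reasoned that charges would need no wide separation in this shift. It expected that to ease the barrier. The forecaster argued that the cyano group should make C2 a somewhat better acceptor for the sulfur lone pair. It also expected that group to stabilise the partial negative charge on the alkyne carbons as the carbon-oxygen bond stretched. Both effects should lower the barrier somewhat relative to an unsubstituted case. The forecaster judged the step to be strongly downhill because a sulfoxide sulfur-oxygen double bond should be much stronger than the sulfenate single bond. It reasoned that such a step should reach its transition state before the midpoint. The carbon-oxygen bond would then be only partly stretched, and the sulfur-carbon bond would still be long. The alkyne should also be mostly intact at that point. The forecaster concluded that the transition state would be early.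

Now the energies: unless something else is named, an energy here is an electronic energy at ωB97M-V/def2-TZVP on geometries from B3LYP-D3(BJ)/def2-SVP in the gas phase and a barrier is counted from the reactant at its lowest located minimum. For the climb to the transition state, the calculation gives a barrier of 21.4 kcal/mol in electronic energy above the reactant at its lowest located minimum at ωB97M-V/def2-TZVP//B3LYP-D3(BJ)/def2-SVP in the gas phase. The blind forecast of 17.0 kcal/mol for the barrier in electronic energy above the reactant at its lowest located minimum at ωB97M-V/def2-TZVP//B3LYP-D3(BJ)/def2-SVP in the gas phase was 4.4 kcal/mol too low. The step as a whole comes out with a reaction energy of -2.7 kcal/mol in electronic energy between the reactant and the product, each at its lowest located minimum at ωB97M-V/def2-TZVP//B3LYP-D3(BJ)/def2-SVP in the gas phase. At this level that is closer to thermoneutral than the strongly downhill step the forecaster expected.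

The geometry of the saddle point comes next. The optimised structure has a C2-S3 distance of 2.25 Å at the transition state. The forecast of 2.35 Å for C2-S3 was 0.10 Å too long, which counts as a hit. At the other end of the step stands a C2-S3 distance of 1.87 Å at the product end of the path. The breaking bond starts from a C5-O1 distance of 1.42 Å at the reactant end of the path and arrives at a C5-O1 distance of 1.86 Å at the transition state. The forecast of 1.95 Å for C5-O1 was 0.09 Å too long, which counts as a hit.

How far have the bonds come at this point? The charges are IAO charges and the bond orders are of Wiberg's kind, in the IAO basis, at B3LYP-D3(BJ)/def2-SVP. The two bonds drawn as changing have a bond order of 0.43 for C2-S3 at the transition state and a bond order of 0.50 for C5-O1. The remaining bonds of the ring show a bond order of 1.41 for C4-C5, a bond order of 1.12 for O1-S3 and a bond order of 2.19 for C2-C4. Oxygen has -0.49 e on O1 at the reactant end of the path and -0.64 e on O1 at the transition state. Sulfur has 0.33 e on S3 at the reactant end of the path and 0.71 e on S3 at the transition state. Along the path the bonds change in one stage. C2-S3 has covered 56% of the way to its product bond order at the transition state, and C5-O1 has covered 48% of the way to its product bond order. The two forming and breaking bonds have made 52% of their change in bond order on average. The blind forecast that the transition state would be early does not hold: this is a central transition state.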